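The forecaster could see the structures and could not see a single computed number. What it had was the reaction as drawn, `COC(=O)C[N+:2](=[CH2:3])[O-:7].COC(=O)[CH:6]=[CH2:9]>>COC(=O)C[N:2]1[CH2:3][CH2:9][C@H:6](C(=O)OC)[O:7]1`, along with the bonds that change. Before anything is claimed about this step, it is worth asking what such a drawing can settle at all. As drawn, from left to right, this step is a 1,3-dipolar cycloaddition of a nitrone to an alkene. Partner A is `[CH2:3]=[N+:2]([O-:7])CC(=O)OC`, which bears N2, C3 and O7, and partner B is `[CH2:9]=[CH:6]C(=O)OC`, which bears C6 and C9. Connectivity can be read off directly. Two bonds form, C3-C9 and O7-C6, and the drawn product holds a ring of five atoms: N2, C3, C9, C6 and O7. C6 bears the ester group of partner B, and C9 is the methylene end of its double bond. N2 carries a methylene group with a second ester group on it.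

The drawing leaves three things open: how high the barrier stands, how long the new bonds are at the transition state, and how far the step has come there. Only reasoning was available for these. The forecaster mistook C3 for the better nucleophile, which in a nitrone is the oxygen, and reasoned that C9 should be the better electrophile. The forecaster expected C3-C9 to be advanced at the transition state, with O7-C6 lagging and staying longer. The forecaster judged that bond formation should still be incomplete at that point, and it concluded that the transition state should be early. The forecaster thought the dipole was not strongly activated, and it reasoned that the barrier should be set by that.

What has to be known first is the height of the climb. What follows is electronic energy at ωB97M-V/def2-TZVP on geometries from B3LYP-D3(BJ)/def2-SVP in the gas phase, with each barrier counted from the separated molecules, wherever nothing else is named. On the geometries optimised at B3LYP-D3(BJ)/def2-SVP, the saddle point's and those of the minima on both sides, the barrier in electronic energy above the separated molecules in the gas phase comes to 5.1 kcal/mol at M06-2X/def2-TZVP, 4.8 kcal/mol at ωB97X-D/6-311+G(d,p) and 4.7 kcal/mol at ωB97M-V/def2-TZVP. The blind forecast of 12.5 kcal/mol for the barrier in electronic energy above the separated molecules at ωB97M-V/def2-TZVP//B3LYP-D3(BJ)/def2-SVP in the gas phase proved 7.8 kcal/mol too high.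

What lies at the end of the path? Across the whole step the calculation reports a reaction energy that comes to -35.5 kcal/mol between the separate, relaxed molecules of the two sides, in electronic energy at ωB97M-V/def2-TZVP//B3LYP-D3(BJ)/def2-SVP in the gas phase.

What does it cost each molecule to reach the shape of the saddle point? Partner A asks for 14.9 kcal/mol of electronic energy to distort partner A into its transition-state shape at B3LYP-D3(BJ)/def2-SVP in the gas phase. Partner B asks for 7.8 kcal/mol of electronic energy to distort partner B into its transition-state shape at B3LYP-D3(BJ)/def2-SVP in the gas phase. Set against these stands an electronic interaction energy of -25.9 kcal/mol between the two distorted partners at the transition state at B3LYP-D3(BJ)/def2-SVP in the gas phase.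

Now the distances, which need a yardstick. The finished ring supplies it, with C3-C9 at 1.54 Å at the product end of the path and O7-C6 at 1.44 Å. How close have the two carbon ends come at the saddle point? The optimised structure has C3-C9 at 2.03 Å at the transition state. The forecast of 2.18 Å for C3-C9 proved 0.15 Å too long, which counts as a hit. And the oxygen end of the dipole? Its distance to the substituted alkene carbon comes out as O7-C6 at 2.28 Å. The forecast of 2.45 Å for O7-C6 proved 0.17 Å too long.

A distance alone says little about how much bonding is present, so a second measure is needed. Bond orders are Wiberg bond orders in the IAO basis and charges are IAO charges, at B3LYP-D3(BJ)/def2-SVP. What of the bonds already drawn in the two partners? Among them the calculation has C3-N2 with a bond order of 1.32 at the transition state, C9-C6 with a bond order of 1.46 and N2-O7 with a bond order of 1.27. Does charge cross between the partners on the way up? Partner A has given up 0.08 e of charge at the transition state, and partner B has taken up 0.08 e of charge at the transition state. The oxygen atom of the dipole can be checked on its own, with a charge of -0.50 e on O7 at the reactant end of the path and a charge of -0.41 e on O7 at the transition state.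

What is actually moving at the saddle point? The structure has a single imaginary frequency of 409i cm-1. C3-C9 makes up 84% of the stretching of the two forming bonds in the imaginary mode, and O7-C6 makes up 16% of the stretching of the two forming bonds in the imaginary mode. As for the sequence, along the path O7-C6 lags behind C3-C9. Is there any intermediate stopping place to allow for? Along the path the bonds change in one stage.

How far has each new bond come? C3-C9 has made 48% of its change in bond order at the transition state, and O7-C6 has made 26% of its change in bond order. A single figure for the pair is a synchronicity of 0.71 at the transition state. The remaining question is how far the step as a whole has come. On average the two forming bonds stand at 37% of their change in bond order at the transition state. The blind forecast that the transition state would be early holds: the transition state is early.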